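In `C[CH2:1][N:2]=[O:4].N/[N:6]=[CH:7]\N>>C[CH2:1][C@H:7](N)[N:6](N)[N:2]=[O:4]` the bonds to be made are C1-C7 and N2-N6, and the bond to be broken is C1-N2. In this step a carbon-carbon bond forms, a nitrogen-nitrogen bond forms, a carbon-nitrogen bond breaks and a carbon-nitrogen double bond becomes a single bond; the steps of its class, steps that start from two molecules, taken from a public data set and computed anew, all share this pattern of bonds between the same elements. Membership goes by the changing bonds and by which of them share an atom, not by what else the molecules bear; the largest member has 10 non-hydrogen atoms.

What are the two molecules? One is nitrosoethane: the methylene carbon C1 bears a methyl group and is bonded to the nitroso nitrogen N2, which carries a double bond to O4. The other has a double bond between C7 and N6; C7 bears one hydrogen and an amino group, and N6 bears an amino group of its own.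

Which carbon-nitrogen double bond is meant? It is the one in the second molecule: C7-N6 drops to a single bond in the same step.

What do the reacting atoms form at the saddle point? There C1, N2, N6 and C7 form a four-membered ring, and O4 lies outside it.

What is new in the product? C7 now bears the ethyl group, whose methylene carbon is C1, along with its amino group, its hydrogen and N6, and it is drawn as a stereocentre with a defined configuration. N6 now bears the nitroso group through N2, beside C7 and its amino group.

On geometries from B3LYP-D3(BJ)/def2-SVP throughout: electronic energies in the gas phase, with barriers from the separated molecules. The barrier of this step: 57.2 kcal/mol at M06-2X/def2-TZVP; 56.6 kcal/mol at ωB97M-V/def2-TZVP; the move, -0.6 kcal/mol. Of its class 44 steps are computed alike: for them that move has a median of -1.7 kcal/mol, and eight of ten lie between -2.5 kcal/mol and -0.9 kcal/mol: this step lies over the upper end of that span. What carries over to a next step computed alike is the barrier at M06-2X/def2-TZVP plus the class's median, with an allowance of 0.8 kcal/mol, as an estimate of the barrier at ωB97M-V/def2-TZVP: in the class itself that held for eight of ten or more of the steps. This step itself: 57.2 kcal/mol at M06-2X/def2-TZVP against 56.6 kcal/mol at ωB97M-V/def2-TZVP, 0.6 kcal/mol apart; with the median added 55.5 kcal/mol, 1.1 kcal/mol apart: outside the allowance; for this one step adding the median widens the miss. The 44 steps counted include this step.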